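Same two molecules, two ways to join them. I start from `C[N-:2][N+:3]#[C:6]C(F)(F)F` and `C/[CH:1]=[CH:9]/C1OCCO1`. In the first, N2 carries a methyl group, N3 stands in the middle of the chain, and C6 carries the trifluoromethyl group. In the second, C1 carries a methyl group and C9 carries a five-membered ring with two oxygens. The chain has two ends and the alkene has two ends. I can pair them in two ways.

Path 1 is `C[N-:2][N+:3]#[C:6]C(F)(F)F.C/[CH:1]=[CH:9]/C1OCCO1>>C[N:2]1[N:3]=[C:6](C(F)(F)F)[C@H:1](C)[C@H:9]1C1OCCO1`. Here C6-C1 forms and N2-C9 forms. Path 2 is `C[N-:2][N+:3]#[C:6]C(F)(F)F.C/[CH:1]=[CH:9]/C1OCCO1>>C[N:2]1[N:3]=[C:6](C(F)(F)F)[C@H:9](C2OCCO2)[C@H:1]1C`. Here C6-C9 forms and N2-C1 forms. Two bonds form on each path, and the paths share neither of them. In each product, N2, N3, C6, C1 and C9 make up a ring of five atoms. Either way, C1-C9 drops to a single bond and N3-C6 drops from a triple to a double bond. What differs is the alkene carbon that ends up on C6: C1 with its methyl group on path 1, C9 with its oxygen ring on path 2.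

I write down what is open. How long are the new bonds at each transition state? Has one bond of a pair come further than its partner? How high is each barrier? Do the charges on the reacting atoms differ between the paths? Do the two products differ in energy?

I will need charges and progress along the bonds, and I fix the terms now. By bond order is meant the Wiberg bond order in the IAO basis, by charge the IAO charge, at B3LYP-D3(BJ)/def2-SVP.

Path 1 now. The optimised structure has C6-C1 at 2.38 Å and N2-C9 at 2.51 Å at the transition state of path 1.

Path 2 next. Here the calculation finds C6-C9 at 2.34 Å and N2-C1 at 2.46 Å at the transition state of path 2.

Now the heights. The setting, unless another is named: electronic energy, ωB97M-V/def2-TZVP//B3LYP-D3(BJ)/def2-SVP, the gas phase, with a barrier measured from the separated molecules. Both paths count from the same pair of separated molecules. Setting the two side by side, going from path 1 to path 2 lowers the barrier in electronic energy above the separated molecules at ωB97M-V/def2-TZVP//B3LYP-D3(BJ)/def2-SVP in the gas phase by 2.7 kcal/mol, from 6.7 kcal/mol to 4.0 kcal/mol. I commit that to paper: path 2 is favoured over path 1, of the paths computed.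

Now I look for what sets the two transition states apart. N2 takes a new bond on both paths. What charge does it carry? The calculation says that the charge on N2 at the transition state of path 1, -0.17 e, and that at the transition state of path 2, -0.18 e, are about the same.

And the three carbons that are bonding? I list them for one path: C6 with a charge of -0.08 e at the transition state of path 1, C1 with a charge of -0.13 e and C9 with a charge of -0.17 e. Beside them stand C6 with a charge of -0.06 e at the transition state of path 2, C9 with a charge of -0.17 e and C1 with a charge of -0.12 e.

Has one new bond come further than its partner? At the transition state of path 1, C6-C1 and N2-C9 are about equally far along. I ask the same of the rival pair, and C6-C9 and N2-C1 are about equally far along at the transition state of path 2.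

Where do these saddle points stand between the two ends of the reaction? The transition state is early in both paths.

What about the products? The reaction energy in electronic energy between the separate, relaxed molecules of the two sides at ωB97M-V/def2-TZVP//B3LYP-D3(BJ)/def2-SVP in the gas phase on path 1, -77.1 kcal/mol, and that on path 2, -77.3 kcal/mol, are about the same.

Last, I take a second look at the two barriers. The barrier in electronic energy above the separated molecules at B3LYP-D3(BJ)/def2-SVP in the gas phase on path 2, -1.8 kcal/mol, is lower than that on path 1, 0.0 kcal/mol.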